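Which bonds change in `C[CH:3]=[O:7].C=[C:4]=[N:1]C>>C=[C:4]1[O:7][CH:3](C)[N:1]1C`, and how high is the barrier of this step? What changes in this step is this: a carbon-nitrogen bond forms, a carbon-oxygen bond forms, a carbon-nitrogen double bond becomes a single bond and a carbon-oxygen double bond becomes a single bond; the class of this step holds steps that start from two molecules, taken from a public data set and computed anew, that share one pattern of such changes with it. In the steps of one class the same bonds change and the same ones share an atom; the members have at most 9 non-hydrogen atoms. N1-C3 and C4-O7 have to be made, while C3-O7 drops to a single bond and N1-C4 drops to a single bond. Acetaldehyde supplies C3 and O7: C3 is the carbonyl carbon and bears a methyl group and a hydrogen, and O7 is the carbonyl oxygen, bonded to C3 alone. The other molecule is a ketenimine, a chain of three heavy atoms with C4 in the middle, doubly bonded on one side to N1 and on the other to a methylene carbon. N1 also bears a methyl group. The product holds a new ring of four atoms, running C3, O7, C4, N1 and back to C3. C3 now carries oxygen, nitrogen, its methyl group and its hydrogen. C4 carries oxygen, nitrogen and a double bond to the methylene carbon outside the ring. N1 has three single bonds, and O7 has two. Geometries from B3LYP-D3(BJ)/def2-SVP; on them electronic energies in the gas phase, barriers from the separated molecules. This step's barrier is 33.2 kcal/mol at B3LYP-D3(BJ)/def2-SVP and 34.8 kcal/mol at ωB97M-V/def2-TZVP: it moves by +1.6 kcal/mol. Among the 88 steps of its class computed alike the median move is +1.0 kcal/mol; between -0.4 kcal/mol and +2.4 kcal/mol lie eight of ten: this step lies inside that span. The class moves by +1.0 kcal/mol in the median, by less than its allowance; on a single step the median may help or not; for a next step computed alike expect the barrier at ωB97M-V/def2-TZVP within 1.4 kcal/mol of its barrier at B3LYP-D3(BJ)/def2-SVP plus the class's median: eight of ten or more of the counted steps lay inside. On this step itself the barrier at B3LYP-D3(BJ)/def2-SVP lies 1.6 kcal/mol from the one at ωB97M-V/def2-TZVP; the median added brings it to 34.2 kcal/mol, 0.6 kcal/mol away: within the allowance. The 88 steps counted include this step.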